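Student: How high is the barrier when the formyl hydrogen of `[H]/N=C(\C)NC=O` moves over to the oxygen, and what does the transition state look like?

Tutor: Let me begin with what a forecaster thought on seeing nothing but the two drawings. The forecaster pictured a hydrogen hopping from a carbon to the atom right next to it. The forecaster reasoned that such a hop would have to pass through a tight ring of three atoms with the hydrogen bridged between its two partners. It reasoned that the moving hydrogen could not overlap well with both partners at once, so the climb should be costly. The forecaster also argued that giving up a strong bond to hydrogen and the carbonyl double bond would add to the cost. It thought that the neighbouring nitrogen would ease the climb by lending its lone pair to the carbon that is left with only two neighbours. On the geometry, the forecaster assumed that the reaction would run against the energy, so the transition state should look like the product. It expected the old bond to hydrogen to be stretched well beyond its usual length, and it expected the new bond to oxygen to be fairly short already.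

Now look at the drawings yourself, with labels on the atoms that matter: `[H]/N=C(\C)N[CH:8]=[O:3]>>[H]/N=C(\C)[NH+]=[C-:8][OH:3]`. In the starting molecule C8 carries H8 and is doubly bonded to O3. In the product the former H8 sits on O3, and C8 is drawn with a negative formal charge next to a positively charged nitrogen. Two bonds change as drawn. C8-H8 breaks. O3-H8 forms. The three atoms C8, O3 and H8 make up the ring of the transition state.

How far apart are these atoms on the way? At the start the calculation gives C8-H8 measuring 1.11 Å at the reactant end of the path. For the saddle point it gives 1.22 Å for O3-H8 and 1.23 Å for C8-H8 at the transition state. Once the hydrogen has arrived, the calculation has O3-H8 measuring 0.97 Å at the product end of the path.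

Lengths tell only part of it, and for the rest a convention is needed: by bond order is meant the Wiberg bond order in the IAO basis, by charge the IAO charge, at B3LYP-D3(BJ)/def2-SVP. For the saddle point the calculation gives C8-H8 with a bond order of 0.54 at the transition state and O3-H8 with a bond order of 0.31. The bond between carbon and oxygen is touched as well, and the calculation finds C8-O3 with a bond order of 1.58. Counted as progress, C8-H8 has covered 40% of the way to its product bond order, and O3-H8 has covered 32% of the way to its product bond order. Averaged over the pair, the two forming and breaking bonds have made 36% of their change in bond order on average. The calculation also gives a synchronicity of 0.89 at the transition state, and along the path the bonds change in one stage.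

What happens to the charges while the hydrogen travels? The hydrogen starts as H8 with a charge of 0.09 e at the reactant end of the path, beside C8 with a charge of 0.31 e and O3 with a charge of -0.44 e. In the three-membered ring the calculation finds H8 with a charge of 0.35 e at the transition state, C8 with a charge of 0.05 e and O3 with a charge of -0.50 e.

That brings us to your first question, the height of the climb. A word on the energies beforehand: what follows is electronic energy at ωB97M-V/def2-TZVP on geometries from B3LYP-D3(BJ)/def2-SVP in the gas phase wherever nothing else is named, with each barrier counted from the minimum at the reactant end of the path. For the hydrogen shift the calculation gives a barrier of 73.5 kcal/mol in electronic energy above the minimum at the reactant end of the path at ωB97M-V/def2-TZVP//B3LYP-D3(BJ)/def2-SVP in the gas phase. For the step as a whole it gives a reaction energy of 33.8 kcal/mol in electronic energy between the minima at the two ends of the path at ωB97M-V/def2-TZVP//B3LYP-D3(BJ)/def2-SVP in the gas phase.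

With the numbers in hand we can go through the guesses one at a time. On the height of the climb, the blind forecast of 72.0 kcal/mol for the barrier in electronic energy above the minimum at the reactant end of the path at ωB97M-V/def2-TZVP//B3LYP-D3(BJ)/def2-SVP in the gas phase came out 1.5 kcal/mol too low, which counts as a hit. On the new bond to oxygen, the blind forecast of 1.25 Å for O3-H8 at the transition state came out 0.03 Å too long, which counts as a hit. On the old bond to carbon, the forecast of 1.29 Å for C8-H8 came out 0.06 Å too long, which counts as a hit. On the look of the saddle point, the blind forecast that the transition state would be late does not hold: the transition state is early.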